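Which way round does `C#[N+][S-]` add to `CC(C)=Cc1cccc(F)c1`, and how high is the barrier each way?

Let us start from the drawings. In `[CH:2]#[N+:9][S-:5]` three atoms run in a chain: C2 carries one hydrogen and a triple bond to N9, N9 carries the positive charge, and S5 at the other end carries the negative charge. In `C[C:7](C)=[CH:3]c1cccc(F)c1` the double bond joins C7 and C3. C7 carries two methyl groups. C3 carries one hydrogen and a phenyl ring with a fluorine on it. The two ends of the double bond differ, and so do the two ends of the chain. They can meet in two ways.

The first way is the path with the methyl-bearing carbon at sulfur: `[CH:2]#[N+:9][S-:5].C[C:7](C)=[CH:3]c1cccc(F)c1>>C[C:7]1(C)[S:5][N:9]=[CH:2][C@@H:3]1c1cccc(F)c1`. Here C2-C3 forms and S5-C7 forms, the triple bond C2-N9 drops to a double bond, and C3-C7 drops to a single bond. The second way is the path with the methyl-bearing carbon at carbon: `[CH:2]#[N+:9][S-:5].C[C:7](C)=[CH:3]c1cccc(F)c1>>C[C:7]1(C)[CH:2]=[N:9][S:5][C@@H:3]1c1cccc(F)c1`. Here C2-C7 forms and S5-C3 forms, C2-N9 again drops to a double bond, and C7-C3 drops to a single bond. Either way the product is a five-membered ring holding sulfur, nitrogen and three carbons.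

Here is what a blind forecaster made of these structures. The forecaster pictured the bond from C2 as the short one at the transition state and the bond from S5 as the long one. It reasoned that C2 would therefore feel the substituents on its partner most sharply, and that the sulfur would tolerate a carbon with two methyl groups. The forecaster thought that electronic effects would pull the same way. The forecaster expected that the path with the methyl-bearing carbon at sulfur would have the lower barrier. It also guessed a figure for the gap between the two barriers.

What follows is electronic energy at ωB97M-V/def2-TZVP on geometries from B3LYP-D3(BJ)/def2-SVP in the gas phase wherever nothing else is named, with each barrier counted from the separated molecules. On the order of the two barriers, the blind forecast that the methyl-bearing carbon at sulfur path would have the lower barrier holds: the barrier in electronic energy above the separated molecules at ωB97M-V/def2-TZVP//B3LYP-D3(BJ)/def2-SVP in the gas phase on the methyl-bearing carbon at sulfur path, 10.0 kcal/mol, is lower than that on the methyl-bearing carbon at carbon path, 12.1 kcal/mol. The blind forecast of 4.0 kcal/mol for the gap by which the methyl-bearing carbon at sulfur path would lie below the other, both barriers taken in electronic energy above the separated molecules at ωB97M-V/def2-TZVP//B3LYP-D3(BJ)/def2-SVP in the gas phase, came out 1.9 kcal/mol too large, which counts as a hit.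

Now to the two saddle points themselves. By bond order is meant the Wiberg bond order in the IAO basis, by charge the IAO charge, at B3LYP-D3(BJ)/def2-SVP. The calculation finds lengths of 2.20 Å for C2-C3 and 2.86 Å for S5-C7 at the transition state of the methyl-bearing carbon at sulfur path. For the other pairing of atoms, the optimised structure has lengths of 2.19 Å for C2-C7 and 2.96 Å for S5-C3 at the transition state of the methyl-bearing carbon at carbon path. As for the place of these saddle points along the way, the transition state is early in both paths.

Now set the two barriers side by side: the barrier in electronic energy above the separated molecules at ωB97M-V/def2-TZVP//B3LYP-D3(BJ)/def2-SVP in the gas phase of the methyl-bearing carbon at carbon path lies 2.1 kcal/mol above that of the methyl-bearing carbon at sulfur path. The methyl-bearing carbon at sulfur path is favoured over the methyl-bearing carbon at carbon path, of the paths computed.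

What differs at the two saddle points, apart from the lengths? Look at the sulfur: the charge on S5 at the transition state of the methyl-bearing carbon at carbon path, 0.00 e, is more positive than that at the transition state of the methyl-bearing carbon at sulfur path, -0.03 e. Then come the alkene carbons, with C3 with a charge of -0.18 e at the transition state of the methyl-bearing carbon at sulfur path and C7 with a charge of 0.07 e. Beside them stand C3 with a charge of -0.13 e at the transition state of the methyl-bearing carbon at carbon path and C7 with a charge of 0.02 e.

What of the products? The reaction energy in electronic energy between the separate, relaxed molecules of the two sides at ωB97M-V/def2-TZVP//B3LYP-D3(BJ)/def2-SVP in the gas phase on the methyl-bearing carbon at sulfur path, -51.6 kcal/mol, and that on the methyl-bearing carbon at carbon path, -51.2 kcal/mol, are about the same. One further reading comes from the level that supplied the geometries. The barrier in electronic energy above the separated molecules at B3LYP-D3(BJ)/def2-SVP in the gas phase on the methyl-bearing carbon at sulfur path, 5.2 kcal/mol, is lower than that on the methyl-bearing carbon at carbon path, 6.3 kcal/mol.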